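`COC(OC)[C@H:3]1[C:6](=O)[CH:2]=[C:7]1C(F)(F)F`

How high is the barrier for opening this four-membered ring, and from where should I count it?

Let us begin with what the drawing tells us. C3 carries a hydrogen and the dimethoxymethyl group, and it is bonded to the carbonyl carbon C6 on one side and to C7 on the other. C7 carries the trifluoromethyl group and is double-bonded to C2, which carries a hydrogen and closes the ring to C6. Here is the whole reaction: `COC(OC)[C@H:3]1[C:6](=O)[CH:2]=[C:7]1C(F)(F)F>>COC(OC)/[CH:3]=[C:7](/C(F)(F)F)[CH:2]=[C:6]=O`.

The step drawn here, read from left to right, is an electrocyclic ring opening of a cyclobutenone to a vinylketene.

Follow the bonds around the ring. C3-C6 breaks, C3-C7 rises to a double bond, C6-C2 rises to a double bond and C2-C7 drops to a single bond.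

What would one expect from the structures alone? The forecaster reasoned that opening the four-membered ring would pay back energy and that turning a ketone carbonyl into a ketene would cost energy. The forecaster thought that conjugation would help the open form somewhat. The forecaster concluded that the ketene should remain the less stable isomer, so the open form should lie above the ring. For the climb, the forecaster reasoned that the partly broken C3-C6 bond should set the height. The forecaster reasoned that the dimethoxymethyl group on C3 would ease the opening slightly. The forecaster judged that the trifluoromethyl group on C7 would have a roughly neutral effect. The forecaster reasoned that conjugation with the substituents should put the barrier below that of the unsubstituted ring, but the premise is mistaken: both groups are attached through saturated carbons and are not conjugated with the ring.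

Now for the climb itself: what follows is electronic energy at ωB97M-V/def2-TZVP on geometries from B3LYP-D3(BJ)/def2-SVP in the gas phase wherever nothing else is named, with each barrier counted from the reactant at its lowest located minimum. This opening faces a barrier of 30.4 kcal/mol in electronic energy above the reactant at its lowest located minimum at ωB97M-V/def2-TZVP//B3LYP-D3(BJ)/def2-SVP in the gas phase.

The blind forecast of 28.0 kcal/mol for the barrier in electronic energy above the reactant at its lowest located minimum at ωB97M-V/def2-TZVP//B3LYP-D3(BJ)/def2-SVP in the gas phase was 2.4 kcal/mol too low.

You also asked about the starting point. The path itself begins at a minimum of its own, and that gives us a second zero. Counting from there, the calculation arrives at a barrier of 29.6 kcal/mol in electronic energy above the minimum at the reactant end of the path at ωB97M-V/def2-TZVP//B3LYP-D3(BJ)/def2-SVP in the gas phase.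

Next, keep the structures fixed and change the level of theory. On the geometries optimised at B3LYP-D3(BJ)/def2-SVP, the saddle point's and those of the minima on both sides, the barrier in electronic energy above the reactant at its lowest located minimum in the gas phase comes to 28.0 kcal/mol at B3LYP-D3(BJ)/def2-SVP, 27.3 kcal/mol at B3LYP-D3(BJ)/6-31G(d), 30.0 kcal/mol at M06-2X/6-311+G(d,p), 30.9 kcal/mol at PBE0-D3(BJ)/def2-SVP and 30.4 kcal/mol at ωB97M-V/def2-TZVP. Taking these one at a time, in electronic energy in the gas phase, the change from B3LYP-D3(BJ)/def2-SVP to B3LYP-D3(BJ)/6-31G(d)//B3LYP-D3(BJ)/def2-SVP moves the barrier, counted from the reactant at its lowest located minimum, by 0.7 kcal/mol, which counts as about the same. Turning to the second comparison, in electronic energy in the gas phase, the change from B3LYP-D3(BJ)/def2-SVP to M06-2X/6-311+G(d,p)//B3LYP-D3(BJ)/def2-SVP raises the barrier, counted from the reactant at its lowest located minimum, by 2.0 kcal/mol. For the third, in electronic energy in the gas phase, the change from B3LYP-D3(BJ)/def2-SVP to PBE0-D3(BJ)/def2-SVP//B3LYP-D3(BJ)/def2-SVP raises the barrier, counted from the reactant at its lowest located minimum, by 2.9 kcal/mol.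

Finally, let us see where the step leads. The path ends with a reaction energy of -5.4 kcal/mol in electronic energy between the minima at the two ends of the path at ωB97M-V/def2-TZVP//B3LYP-D3(BJ)/def2-SVP in the gas phase. The geometry's own level gives a reaction energy of -8.9 kcal/mol in electronic energy between the minima at the two ends of the path at B3LYP-D3(BJ)/def2-SVP in the gas phase. The calculation also has a reaction energy of -4.6 kcal/mol in electronic energy between the separate, relaxed molecules of the two sides at ωB97M-V/def2-TZVP//B3LYP-D3(BJ)/def2-SVP in the gas phase. The blind forecast of 5.0 kcal/mol for the reaction energy in electronic energy between the separate, relaxed molecules of the two sides at ωB97M-V/def2-TZVP//B3LYP-D3(BJ)/def2-SVP in the gas phase was 9.6 kcal/mol too high.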